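`CC(C)/[CH:5]=[S+:2]/[O-:9].C[C:6](CC#N)=[CH2:3]`

C5-C6 and O9-C3 are the two bonds to make in `CC(C)/[CH:5]=[S+:2]/[O-:9].C[C:6](CC#N)=[CH2:3]>>CC(C)[C@@H:5]1[S:2][O:9][CH2:3][C@:6]1(C)CC#N`. C5-S2 drops to a single bond, and C6-C3 drops to a single bond. C3 is the methylene end of the alkene, and C6 carries the methyl group and the cyanomethyl group. S2 stays bonded to both C5 and O9, so a ring of five atoms closes in the product: C5, S2, O9, C3, C6.

The step drawn here, read from left to right, is a 1,3-dipolar cycloaddition of a sulfine (a thiocarbonyl oxide) to an alkene. This sulfine has two forms, and this step starts from the one with the larger group on carbon across from the oxygen; its barrier and reaction energy count from that form alone.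

The saddle point and the minima on both sides were optimised at B3LYP-D3(BJ)/def2-SVP, and every other level here is a single point on those geometries. At the saddle point the reacting atoms form a ring of five atoms, and the shape is exo. Open questions for later me: what does each of the other levels do to the barrier, how high is the barrier at each one, and what is the reaction energy level by level?

Convention for these notes: what follows is electronic energy at B3LYP-D3(BJ)/def2-SVP in the gas phase, with each barrier counted from the separated molecules, wherever nothing else is named.

Shifts come before barriers, one functional after another. For the opening comparison, set against B3LYP-D3(BJ)/def2-SVP, M06-2X/def2-TZVP//B3LYP-D3(BJ)/def2-SVP raises the barrier, counted from the separated molecules, by 11.4 kcal/mol; both barriers are in electronic energy in the gas phase. Taking the next level, set against B3LYP-D3(BJ)/def2-SVP, PBE0-D3(BJ)/def2-TZVP//B3LYP-D3(BJ)/def2-SVP raises the barrier, counted from the separated molecules, by 8.2 kcal/mol; both barriers are in electronic energy in the gas phase. With the third, set against B3LYP-D3(BJ)/def2-SVP, ωB97M-V/def2-TZVP//B3LYP-D3(BJ)/def2-SVP raises the barrier, counted from the separated molecules, by 11.6 kcal/mol; both barriers are in electronic energy in the gas phase.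

The remaining two levels share one functional and differ in basis set. Taking them one basis set after the other, set against B3LYP-D3(BJ)/def2-SVP, ωB97X-D/def2-SVP//B3LYP-D3(BJ)/def2-SVP raises the barrier, counted from the separated molecules, by 4.9 kcal/mol; both barriers are in electronic energy in the gas phase. For the other basis set, set against B3LYP-D3(BJ)/def2-SVP, ωB97X-D/def2-TZVP//B3LYP-D3(BJ)/def2-SVP raises the barrier, counted from the separated molecules, by 13.9 kcal/mol; both barriers are in electronic energy in the gas phase.

Now the barriers themselves, level by level. One set of structures, the saddle point and the minima on both sides as optimised at B3LYP-D3(BJ)/def2-SVP, gives a barrier in electronic energy above the separated molecules in the gas phase of 11.9 kcal/mol at B3LYP-D3(BJ)/def2-SVP, 23.3 kcal/mol at M06-2X/def2-TZVP, 20.1 kcal/mol at PBE0-D3(BJ)/def2-TZVP, 23.5 kcal/mol at ωB97M-V/def2-TZVP, 16.8 kcal/mol at ωB97X-D/def2-SVP and 25.8 kcal/mol at ωB97X-D/def2-TZVP.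

Now the reaction energies, with the levels taken in the same order. In the calculation the step has a reaction energy that comes to -41.9 kcal/mol between the separate, relaxed molecules of the two sides, in electronic energy at B3LYP-D3(BJ)/def2-SVP in the gas phase. Next on the page goes a reaction energy that comes to -34.3 kcal/mol between the separate, relaxed molecules of the two sides, in electronic energy at M06-2X/def2-TZVP//B3LYP-D3(BJ)/def2-SVP in the gas phase. Then comes a reaction energy that comes to -32.1 kcal/mol between the separate, relaxed molecules of the two sides, in electronic energy at PBE0-D3(BJ)/def2-TZVP//B3LYP-D3(BJ)/def2-SVP in the gas phase. The third single point brings a reaction energy that comes to -33.4 kcal/mol between the separate, relaxed molecules of the two sides, in electronic energy at ωB97M-V/def2-TZVP//B3LYP-D3(BJ)/def2-SVP in the gas phase. For the pair with the shared functional, the entry to note down is a reaction energy that comes to -47.5 kcal/mol between the separate, relaxed molecules of the two sides, in electronic energy at ωB97X-D/def2-SVP//B3LYP-D3(BJ)/def2-SVP in the gas phase. Its partner closes these notes with a reaction energy that comes to -29.6 kcal/mol between the separate, relaxed molecules of the two sides, in electronic energy at ωB97X-D/def2-TZVP//B3LYP-D3(BJ)/def2-SVP in the gas phase.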